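`N[CH2:8]O.C[CH:3]=O`

An amino group and a hydroxyl group sit on C8 beside the hydrogen H8, and a methyl group and a carbonyl oxygen sit on C3 beside the hydrogen H3, in the reaction `N[CH2:8]O.C[CH:3]=O>>C[C:3](=O)[C@H:8](N)O.[H][H]`. Each of the two carbons gives up its hydrogen: C8-H8 breaks and C3-H3 breaks. The two carbons join, and C8-C3 forms. The two hydrogens leave as one molecule, and H8-H3 forms. The amino group and the hydroxyl group stay on C8, and the methyl group and the oxygen stay on C3. At the saddle point the reacting atoms C8, H8, H3 and C3 form a ring of four atoms.

The saddle point and the minima on both sides were optimised at B3LYP-D3(BJ)/def2-SVP. The levels B3LYP/def2-SVP and M06-2X/def2-TZVP are single points on those geometries. Two questions are open. What does going to each of these levels do to the barrier of this saddle point? And what does the barrier come to at each level?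

Energies now enter the account, and barriers are counted from the separated molecules; unless something else is named they are given in electronic energy, in the gas phase, at B3LYP-D3(BJ)/def2-SVP.

Start with the level whose name differs from that of the geometry's level by the dispersion suffix alone. Going from B3LYP-D3(BJ)/def2-SVP to B3LYP/def2-SVP//B3LYP-D3(BJ)/def2-SVP, in electronic energy in the gas phase, raises the barrier, counted from the separated molecules, by 5.2 kcal/mol.

Next comes the level whose name carries another functional and another basis set. Going from B3LYP-D3(BJ)/def2-SVP to M06-2X/def2-TZVP//B3LYP-D3(BJ)/def2-SVP, in electronic energy in the gas phase, raises the barrier, counted from the separated molecules, by 8.2 kcal/mol.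

With the shifts settled, how high is the barrier at each level? The step has a barrier of 72.2 kcal/mol in electronic energy above the separated molecules at B3LYP-D3(BJ)/def2-SVP in the gas phase. Next in the same order stands a barrier of 77.4 kcal/mol in electronic energy above the separated molecules at B3LYP/def2-SVP//B3LYP-D3(BJ)/def2-SVP in the gas phase. Then comes a barrier of 80.4 kcal/mol in electronic energy above the separated molecules at M06-2X/def2-TZVP//B3LYP-D3(BJ)/def2-SVP in the gas phase.

The two sides of the step remain. On the left stand the two starting molecules, and on the right stand the joined product, with its new bond C8-C3, and the hydrogen molecule. What separates the two sides in energy at each level? The step comes with a 0.2 kcal/mol reaction energy in electronic energy between the separate, relaxed molecules of the two sides at B3LYP-D3(BJ)/def2-SVP in the gas phase. Next in the order stands a 3.2 kcal/mol reaction energy in electronic energy between the separate, relaxed molecules of the two sides at B3LYP/def2-SVP//B3LYP-D3(BJ)/def2-SVP in the gas phase. Then comes a 1.8 kcal/mol reaction energy in electronic energy between the separate, relaxed molecules of the two sides at M06-2X/def2-TZVP//B3LYP-D3(BJ)/def2-SVP in the gas phase.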